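What actually happens to the atoms of this molecule in this step, and which bonds are involved?

Let us take it patiently, starting with the drawing of the step and with what sits around its labelled atoms: `C/[N:5]=[CH:3]/[O:2][c:9]1ccccn1>>C[N:5]([CH:3]=[O:2])[c:9]1ccccn1`.

As drawn, from left to right, this step is a Chapman rearrangement.

On the left, C3 carries one hydrogen, a double bond to N5 and a single bond to O2. N5 has a methyl group as its other neighbour. O2 links C3 to C9, and C9 is a carbon of a six-membered ring made of five carbons and one nitrogen. C9 stands directly next to that ring nitrogen, and each of the other four ring carbons carries one hydrogen. Neither side of the drawing has a formal charge. Each side is one molecule built from an identical set of atoms, so the two are isomers.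

Now read the labelled atoms as a chain: C9, O2, C3, N5. In the reactant, C9 and N5 stand at the two ends of that chain and share no bond. Reading across the arrow gives four changes. C9-N5 forms, a new bond between the ring carbon and the nitrogen that bears the methyl group. C9-O2 breaks. O2-C3 rises to a double bond. C3-N5 drops to a single bond.

Outside the chain, the drawing shows no change: the ring keeps its atoms, the methyl group stays on N5, and the hydrogen stays on C3.

New in the product is an amide: N5 now bears three carbons, namely the methyl carbon, C3 and C9, and O2 is the carbonyl oxygen of the formyl carbon C3.

Both barriers count from the reactant at its lowest located minimum, at B3LYP-D3(BJ)/def2-SVP, with geometries and harmonic frequencies of that level, as an ideal gas at 298.15 K and 1 atm; in this class one molecule passes through the saddle point. Added here are the changes in zero-point energy and thermal enthalpy and the entropy term, which is minus the temperature times the change in entropy. In electronic energy 40.0 kcal/mol, in free energy 38.7 kcal/mol: this reaction's correction comes to -1.3 kcal/mol. In the 127 reactions counted for this class the median correction is -1.0 kcal/mol, four in five from -1.7 kcal/mol to -0.5 kcal/mol; here it lies inside that range. Among these reactions a correction of -1.0 kcal/mol brought the electronic barrier to the one in free energy, within a margin of 0.7 kcal/mol, in at least four cases in five. Here: 39.0 kcal/mol with the median correction, 38.7 kcal/mol by the calculation: 0.3 kcal/mol apart, inside the margin.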